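I start from the bonds of `C1C[C:7](C2OCCO2)([C:8](=[O:5])[N-:1][Cl:3])C1>>C1C[C:7](C2OCCO2)([N:1]=[C:8]=[O:5])C1.[Cl-:3]`. C7-N1 forms. C7-C8 breaks. N1-Cl3 breaks. C8-N1 rises to a double bond. C7 is the carbon that moves from C8 to N1. It belongs to a four-membered carbon ring, and it also carries a five-membered ring with two oxygens. The negative charge drawn on N1 ends on Cl3. C8 ends with two neighbours, N1 and O5.

As drawn, from left to right, this step is a Hofmann rearrangement of an N-haloamide anion to an isocyanate and a halide ion.

Three questions stay open. How high is the saddle point? How far does that height move when I change the kind of energy? From which minimum do I count?

Here the level is ωB97M-V/def2-TZVP//B3LYP-D3(BJ)/ma-def2-SVP (with p functions on hydrogen) in a conductor-like polarizable continuum model of water, energies are told in electronic energy and a barrier is measured from the reactant at its lowest located minimum, save where something else is named; the geometries were optimised in that medium too.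

I take the bare electronic energy as my base. For this saddle point the calculation gives a barrier that comes to 22.9 kcal/mol above the reactant at its lowest located minimum, in electronic energy at ωB97M-V/def2-TZVP//B3LYP-D3(BJ)/ma-def2-SVP (with p functions on hydrogen) in a conductor-like polarizable continuum model of water.

Next comes zero-point energy. With that kind of energy the step shows a barrier that comes to 21.2 kcal/mol above the reactant at its lowest located minimum, in electronic energy with zero-point energy at ωB97M-V/def2-TZVP//B3LYP-D3(BJ)/ma-def2-SVP (with p functions on hydrogen) in a conductor-like polarizable continuum model of water.

The enthalpy of activation is the enthalpy of the saddle point minus the enthalpy of the reactant. The computed step has a barrier that comes to 21.4 kcal/mol above the reactant at its lowest located minimum, in enthalpy at ωB97M-V/def2-TZVP//B3LYP-D3(BJ)/ma-def2-SVP (with p functions on hydrogen) in a conductor-like polarizable continuum model of water.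

Free energy is my next stop. In its harmonic form, the step has a barrier that comes to 20.6 kcal/mol above the reactant at its lowest located minimum, in free energy (harmonic, 1 atm) at ωB97M-V/def2-TZVP//B3LYP-D3(BJ)/ma-def2-SVP (with p functions on hydrogen) in a conductor-like polarizable continuum model of water.

Then I treat the low modes differently. Here the step shows a barrier that comes to 20.8 kcal/mol above the reactant at its lowest located minimum, in free energy (low modes after Grimme, 1 atm) at ωB97M-V/def2-TZVP//B3LYP-D3(BJ)/ma-def2-SVP (with p functions on hydrogen) in a conductor-like polarizable continuum model of water.

Last among the kinds, I change the standard state. The harmonic free energy now gives a barrier that comes to 20.6 kcal/mol above the reactant at its lowest located minimum, in free energy (harmonic, 1 M) at ωB97M-V/def2-TZVP//B3LYP-D3(BJ)/ma-def2-SVP (with p functions on hydrogen) in a conductor-like polarizable continuum model of water. The low-mode treatment on that same standard state has a barrier that comes to 20.8 kcal/mol above the reactant at its lowest located minimum, in free energy (low modes after Grimme, 1 M) at ωB97M-V/def2-TZVP//B3LYP-D3(BJ)/ma-def2-SVP (with p functions on hydrogen) in a conductor-like polarizable continuum model of water.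

Now the zero of the count. So far I counted from the zero named at the start. The path has a minimum of its own at its reactant end. From that point the step has a barrier that comes to 21.3 kcal/mol above the minimum at the reactant end of the path, in electronic energy at ωB97M-V/def2-TZVP//B3LYP-D3(BJ)/ma-def2-SVP (with p functions on hydrogen) in a conductor-like polarizable continuum model of water.

Where does the step lead? It ends with a reaction energy of -42.8 kcal/mol between the minima at the two ends of the path, in electronic energy at ωB97M-V/def2-TZVP//B3LYP-D3(BJ)/ma-def2-SVP (with p functions on hydrogen) in a conductor-like polarizable continuum model of water. It also shows a reaction energy of -50.2 kcal/mol between the minima at the two ends of the path, in electronic energy at B3LYP-D3(BJ)/ma-def2-SVP (with p functions on hydrogen) in a conductor-like polarizable continuum model of water.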